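The bonds to make in `C[C:2]#[N+:9][O-:7].COC(=O)[C:8](CO)=[CH2:6]>>COC(=O)[C@@:8]1(CO)[O:7][N:9]=[C:2](C)[CH2:6]1` are C2-C6 and O7-C8. To make room for them, C2-N9 drops from a triple to a double bond and C6-C8 drops to a single bond, while no bond breaks outright as drawn.

Take the left side as two partners. One is `C[C:2]#[N+:9][O-:7]`, a nitrile oxide: a methyl group sits on C2, C2 is triple-bonded to N9, and N9 carries O7. As drawn, N9 has a formal plus charge and O7 a formal minus charge. The other is `[CH2:6]=[C:8](CO)C(=O)OC`, an alkene with two distinct ends. C6 is the methylene end, and C8 carries the methyl ester group and the hydroxymethyl group.

Now match the ends. The carbon of the nitrile oxide, C2, bonds to the methylene carbon C6, and the oxygen, O7, bonds to the substituted carbon C8. Walk around the product `COC(=O)[C@:8]1(CO)[CH2:6][C:2](C)=[N:9][O:7]1`: C8, O7, N9, C2, C6 and back to C8 make a five-membered ring with oxygen bonded to nitrogen. The product draws N9 and O7 without formal charges. C2 holds its methyl group and a double bond to N9, and C8 now carries four different groups: O7, C6, the ester group and the hydroxymethyl group. The ester and the alcohol are bystanders, since none of their bonds change.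

At the transition state of this step, the reacting atoms C2, N9, O7, C8 and C6 form a ring of five atoms, and the ester carbonyl group is s-cis to the reacting C6-C8 double bond. How high is that saddle point?

Energies are electronic, at B3LYP-D3(BJ)/def2-SVP; the barrier is counted from the complex of the two partners; each number in a solvent rests on single points at the gas-phase geometries and is set against the gas phase; 0.5 kcal/mol or less counts as about the same. The calculation gives this step a barrier of 16.5 kcal/mol in the gas phase. In acetonitrile the conductor-like model lowers the barrier by 1.1 kcal/mol and SMD lowers it by 1.1 kcal/mol. In toluene the conductor-like model lowers the barrier by 0.6 kcal/mol and SMD lowers it by 0.4 kcal/mol: the second counts as about the same as in the gas phase. Between the two solvents in the conductor-like model the barrier differs by 0.5 kcal/mol, which counts as about the same. By charge is meant the IAO charge. The labelled atoms are C2, N9 and O7 of the nitrile oxide and C6 and C8 of the alkene; C2-C6 and O7-C8 form at them, C2-N9 drops to a double bond and C6-C8 drops to a single bond. At the transition state the labelled atoms bear 0.11 e less charge, signs aside, than at the reactant end of the path. Of every 100 steps computed alike whose labelled atoms bear over 0.10 e less charge, signs aside, at the transition state, acetonitrile in the conductor-like model lowers the barrier in 30, leaves it about the same in 35 and raises it in 35: this step is one of the 30 with the lower barrier; in SMD acetonitrile lowers this step's barrier.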